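Study note on one step: `C=C/[CH:4]=[N+:8](/C)[CH2-:9].COCC[C:2]#[CH:7]>>C=C[C@@H:4]1[N:8](C)[CH2:9][C:2](CCOC)=[CH:7]1`. The step drawn here, read from left to right, is a 1,3-dipolar cycloaddition of an azomethine ylide to an alkyne.

Bonds to make: C4-C7 and C9-C2. Nothing is drawn as broken outright. C4-N8 drops to a single bond, and C7-C2, triple in the alkyne, is drawn double in the product. The ylide `C=C/[CH:4]=[N+:8](\[CH2-:9])C` is an open chain of three atoms, C4, N8 and C9. C4 carries one hydrogen and a vinyl group. N8 carries a methyl group and the formal positive charge, and C9 is a methylene end with the formal negative charge. The alkyne `[CH:7]#[C:2]CCOC` has one hydrogen on its terminal carbon, C7, while C2 carries a two-carbon chain capped by a methoxy group. Neither reactant has a ring. The product `C=C[C@H:4]1[CH:7]=[C:2](CCOC)[CH2:9][N:8]1C` is a neutral five-membered ring holding one nitrogen. In it, C4 is a stereocentre, and N8 has three carbon neighbours: C4, C9 and the methyl carbon.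

The barriers told here are electronic energies, all at B3LYP-D3(BJ)/def2-SVP; barriers are heights above the separated molecules; a solvent model enters by single points alone, on the geometries optimised in the gas phase. For this step the calculation gives a barrier of 2.1 kcal/mol in the gas phase and of 3.4 kcal/mol in a conductor-like polarizable continuum model of toluene: a change of +1.3 kcal/mol. Taking the 208 counted steps of the class together, the shifts centre on a median of +1.5 kcal/mol, with eight of ten inside +1.0 kcal/mol to +1.8 kcal/mol; this step is one of the counted; it lies within that span. Should a further step of the class come up, to get the barrier in the conductor-like model of toluene, add 1.5 kcal/mol to the one in the gas phase, plus or minus 0.5 kcal/mol, the span's greatest distance from the median; no error of a continuum model is in that margin, only the spread of the shift. On the present step 2.1 kcal/mol plus 1.5 kcal/mol comes out at 3.6 kcal/mol; in the conductor-like model of toluene the calculation finds 3.4 kcal/mol, a distance of 0.2 kcal/mol, inside the margin; had nothing been added, 1.3 kcal/mol would lie between the two.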